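Start with what the drawings show. In `C1CO[B:4]([CH2:8][CH:5]=[CH2:3])O1` the boron B4 sits in a five-membered ring between two oxygen atoms and carries an allyl group: the methylene C8 is bonded to B4, C5 comes next, and the terminal methylene C3 ends the chain. In `CC[CH:9]=[O:7]` the carbonyl carbon C9 bears an ethyl group and a hydrogen, and O7 is its oxygen. The product `CC[C@@H:9]([CH2:3][CH:5]=[CH2:8])[O:7][B:4]1OCCO1` has O7 on boron and C3 on C9. So the drawn structures demand this: C3-C9 forms, B4-O7 forms, and C8-B4 breaks. C5-C8 rises to a double bond, while C3-C5 drops to a single bond and O7-C9 drops to a single bond. At the saddle point the reacting atoms C3, C5, C8, B4, O7 and C9 form a ring of six atoms, in a chair shape.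

What has to be known before any energy is quoted? The convention: the level is B3LYP-D3(BJ)/def2-SVP in the gas phase and the energies are given in electronic energy, unless something else is named; a barrier is counted from the separated molecules. The saddle point and the minima on both sides were optimised at that level, and every other level is a single point on those geometries.

How high is the barrier, and how does the number depend on the level that is named with it? The geometry's own level yields a barrier in electronic energy above the separated molecules at B3LYP-D3(BJ)/def2-SVP in the gas phase that comes to 1.5 kcal/mol. Next to ask is the level without the dispersion term in its name, for which the calculation finds a barrier in electronic energy above the separated molecules at B3LYP/6-31G(d)//B3LYP-D3(BJ)/def2-SVP in the gas phase that comes to 11.0 kcal/mol. A sceptic then asks for another functional name, and on the same geometries there is a barrier in electronic energy above the separated molecules at M06-2X/6-31G(d)//B3LYP-D3(BJ)/def2-SVP in the gas phase that comes to 0.6 kcal/mol. With the triple-zeta basis named beside it there is a barrier in electronic energy above the separated molecules at M06-2X/def2-TZVP//B3LYP-D3(BJ)/def2-SVP in the gas phase that comes to 4.9 kcal/mol. Two levels remain. One brings a barrier in electronic energy above the separated molecules at ωB97M-V/def2-TZVP//B3LYP-D3(BJ)/def2-SVP in the gas phase that comes to 6.8 kcal/mol. The other brings a barrier in electronic energy above the separated molecules at ωB97X-D/def2-SVP//B3LYP-D3(BJ)/def2-SVP in the gas phase that comes to 4.6 kcal/mol.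

What does each level say of the reaction energy? The optimisation level has a -42.2 kcal/mol reaction energy in electronic energy between the separate, relaxed molecules of the two sides at B3LYP-D3(BJ)/def2-SVP in the gas phase. Then comes a -35.2 kcal/mol reaction energy in electronic energy between the separate, relaxed molecules of the two sides at B3LYP/6-31G(d)//B3LYP-D3(BJ)/def2-SVP in the gas phase. After it stand a -46.9 kcal/mol reaction energy in electronic energy between the separate, relaxed molecules of the two sides at M06-2X/6-31G(d)//B3LYP-D3(BJ)/def2-SVP in the gas phase and a -43.4 kcal/mol reaction energy in electronic energy between the separate, relaxed molecules of the two sides at M06-2X/def2-TZVP//B3LYP-D3(BJ)/def2-SVP in the gas phase. The list closes with a -40.6 kcal/mol reaction energy in electronic energy between the separate, relaxed molecules of the two sides at ωB97M-V/def2-TZVP//B3LYP-D3(BJ)/def2-SVP in the gas phase and a -43.0 kcal/mol reaction energy in electronic energy between the separate, relaxed molecules of the two sides at ωB97X-D/def2-SVP//B3LYP-D3(BJ)/def2-SVP in the gas phase.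

Which way, and by how much, does each barrier differ from that of the geometry's own level? Set against B3LYP-D3(BJ)/def2-SVP, B3LYP/6-31G(d)//B3LYP-D3(BJ)/def2-SVP raises the barrier, counted from the separated molecules, by 9.4 kcal/mol, both in electronic energy in the gas phase. Set against B3LYP-D3(BJ)/def2-SVP, M06-2X/6-31G(d)//B3LYP-D3(BJ)/def2-SVP moves the barrier, counted from the separated molecules, by 0.9 kcal/mol, which counts as about the same, both in electronic energy in the gas phase. Set against B3LYP-D3(BJ)/def2-SVP, M06-2X/def2-TZVP//B3LYP-D3(BJ)/def2-SVP raises the barrier, counted from the separated molecules, by 3.4 kcal/mol, both in electronic energy in the gas phase. Set against B3LYP-D3(BJ)/def2-SVP, ωB97M-V/def2-TZVP//B3LYP-D3(BJ)/def2-SVP raises the barrier, counted from the separated molecules, by 5.2 kcal/mol, both in electronic energy in the gas phase. Set against B3LYP-D3(BJ)/def2-SVP, ωB97X-D/def2-SVP//B3LYP-D3(BJ)/def2-SVP raises the barrier, counted from the separated molecules, by 3.1 kcal/mol, both in electronic energy in the gas phase.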